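We start at the reactant end of the path, with `C=[C:2]([N:7]=[C:3]=O)[C:9](=O)[OH:5]` on the board. Everything here hangs on C2: it holds the methylene end through a double bond, it carries N7 of the isocyanate group, and it carries C9 of the carboxylic acid group. H5 is bonded to O5, and C3 is the isocyanate carbon, bonded to N7 and to its own oxygen.

Now the reaction as drawn: `C=[C:2]([N:7]=[C:3]=O)[C:9](=O)[OH:5]>>O=[C:9]=[O:5].C=[C:2]1[C:3](=O)[NH:7]1`.

Let us read the two sides against each other, atom by atom. O5 gives up H5, and H5 ends up on N7, so O5-H5 breaks and N7-H5 forms. C9 is cut from C2, so C9-C2 breaks, and C2 takes C3 as a new partner, so C2-C3 forms. That makes two bonds that form and two that break. C9-O5 rises to a double bond, and N7-C3 drops to a single bond. C9 leaves with both of its oxygens as carbon dioxide, `O=C=O`. The second product is `C=[C:2]1[NH:7][C:3]1=O`, whose ring has three atoms: C2, C3 and N7. The methylene end stays on C2, and C3 keeps its oxygen.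

We now trace all this along the path, from the reactant end to the product end, and two conventions come in here. The level is B3LYP-D3(BJ)/def2-SVP in the gas phase and the energies are given in electronic energy, unless something else is named; a barrier is counted from the minimum at the reactant end of the path. By bond order is meant the Wiberg bond order in the IAO basis, by charge the IAO charge.

Let us look at O5-H5 and N7-H5, and with them at C9-C2 and C2-C3. 50% into the stretch of the path in which the bonds change, the electronic energy at B3LYP-D3(BJ)/def2-SVP in the gas phase stands at 64.7 kcal/mol above the minimum at the reactant end of the path; C2-C3 is 2.36 Å long (bond order 0.23), N7-H5 is 1.03 Å long (0.82), C9-C2 is 2.26 Å long (0.25), O5-H5 is 2.13 Å long (0.04).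

How are these changes spaced: together, or one after the other? Along the path N7-H5 changes before C9-C2, and along the path C2-C3 lags behind C9-C2. The path runs in two stages through a single transition state, with no minimum between them.

Where on this path does the transition state lie? The transition state comes at 81% of the stretch of the path in which the bonds change, and judged by how far the bond changes have come, the transition state is late.

How high does the path go? The climb comes out as an 83.3 kcal/mol barrier in electronic energy above the minimum at the reactant end of the path at B3LYP-D3(BJ)/def2-SVP in the gas phase. Right beside it stands an 84.4 kcal/mol barrier in electronic energy above the minimum at the reactant end of the path at ωB97M-V/def2-TZVP//B3LYP-D3(BJ)/def2-SVP in the gas phase.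

At the saddle point we turn to C2 and C3, the pair of the new bond, and keep the other three bonds in view. 81% into the stretch of the path in which the bonds change, the electronic energy at B3LYP-D3(BJ)/def2-SVP in the gas phase stands at 83.3 kcal/mol above the minimum at the reactant end of the path; C2-C3 is 1.86 Å long (bond order 0.50), N7-H5 is 1.03 Å long (0.80), C9-C2 is 2.66 Å long (0.06), O5-H5 is 2.16 Å long (0.03).

The point at 81% of that stretch is not the path's end: its energy stands 49.5 kcal/mol above the minimum at the product end of the path. The calculation gives a 33.8 kcal/mol reaction energy in electronic energy between the minima at the two ends of the path at B3LYP-D3(BJ)/def2-SVP in the gas phase.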